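How far have the two new bonds come when this step reaches its transition state? The step as drawn is `[CH:2]#[N+:1][S-:7].C/[N:8]=[CH:3]/CC(F)(F)F>>C[N:8]1[S:7][N:1]=[CH:2][C@H:3]1CC(F)(F)F`. As drawn, from left to right, this step is a 1,3-dipolar cycloaddition of a nitrile sulfide to an imine. This way round is computed here as a rival to the other one; whether partners of these two kinds take it in an experiment is not said here. Here partner A is `[CH:2]#[N+:1][S-:7]`, which bears N1, C2 and S7, and partner B is `C/[N:8]=[CH:3]/CC(F)(F)F`, which bears C3 and N8.

Partner A ends in C2, which carries one hydrogen and is triply bonded to N1. N1 carries the sulfur S7, and the formal charges stand as plus on N1 and minus on S7. Partner B has a methyl group on N8 and, on C3, a methylene end that leads to the trifluoromethyl group. Two bonds form, C2-C3 and S7-N8. C3-N8 drops to a single bond, and C2-N1, triple in partner A, stands as a double bond in the product. The product is a five-membered ring.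

How long are the two forming bonds at the saddle point? The optimised structure has lengths of 2.12 Å for C2-C3 and 2.57 Å for S7-N8 at the transition state. For comparison, the path ends with C2-C3 at 1.54 Å at the product end of the path and S7-N8 at 1.76 Å. Throughout, by bond order is meant the Wiberg bond order in the IAO basis, by charge the IAO charge, at B3LYP-D3(BJ)/def2-SVP. What do the bond orders say of the new bonds? In the calculation, the bond order of S7-N8 at the transition state, 0.29, is smaller than that of C2-C3, 0.37. Measured along the whole path, C2-C3 has covered 38% of the way to its product bond order at the transition state, and S7-N8 has covered 30% of the way to its product bond order. The two multiple bonds of the partners show a bond order of 2.13 for C2-N1 and a bond order of 1.59 for C3-N8. On average the two forming bonds stand at 34% of their change in bond order, and the transition state is early. As for the course of the path, along the path the bonds change in one stage.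

What remains is which partner gives electrons and what the climb costs. For the energies, barriers are counted from the separated molecules; unless something else is named they are given in electronic energy with zero-point energy, in the gas phase, at ωB97M-V/def2-TZVP//B3LYP-D3(BJ)/def2-SVP. Among the frontier orbitals, the gap from the HOMO of partner A to the LUMO of partner B at B3LYP-D3(BJ)/def2-SVP, 5.7 eV, is smaller than the gap from the HOMO of partner B to the LUMO of partner A at B3LYP-D3(BJ)/def2-SVP, 6.6 eV. In the charges, partner A has given up 0.06 e of charge at the transition state, and partner B has taken up 0.06 e of charge at the transition state. The sulfur end opens the path with -0.09 e on S7 at the reactant end of the path and shows 0.14 e on S7 at the transition state.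

What does it cost to bend each partner into shape? The electronic distortion energy of partner B at B3LYP-D3(BJ)/def2-SVP in the gas phase, 10.1 kcal/mol, is smaller than that of partner A, 18.9 kcal/mol. Set against this stands an electronic interaction energy of -19.0 kcal/mol between the two distorted partners at the transition state at B3LYP-D3(BJ)/def2-SVP in the gas phase.

How high is the climb? The calculation puts it at a barrier in electronic energy with zero-point energy above the separated molecules at ωB97M-V/def2-TZVP//B3LYP-D3(BJ)/def2-SVP in the gas phase that comes to 17.4 kcal/mol. And where does the step end? On the far side of the saddle point lies a reaction energy of -33.8 kcal/mol in electronic energy with zero-point energy between the separate, relaxed molecules of the two sides at ωB97M-V/def2-TZVP//B3LYP-D3(BJ)/def2-SVP in the gas phase.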